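Look at the two molecules before anything else. In `C[C:8]#[N+:7][CH2-:5]` the methylene end C5 carries the formal negative charge, N7 next to it carries the positive one, and C8 bears a methyl group. In `C1[CH:1]=[CH:4]1` the atoms C1 and C4 share the double bond of a three-membered ring, and a single methylene carbon bridges them. What has to happen? C8-C1 forms and C5-C4 forms, while C1-C4 drops to a single bond and C8-N7 drops to a double bond. That gives `C[C:8]1=[N:7][CH2:5][C@@H:4]2C[C@H:1]12`, a five-membered ring fused to the three-membered one, with the methyl group still on C8.

How high a climb would you guess from these drawings alone? The forecaster reasoned that the ylide is a high-energy, nucleophilic species that should react readily even with a plain alkene. It reasoned that the ring's double bond would need hardly any deformation on the way to the saddle point. The methyl group was expected to change that outlook only slightly. The forecaster concluded that the barrier should be small. The forecaster argued that trading a charged ylide and a pi bond for two sigma bonds should release a great deal of energy, and it thought that the change from the ring alkene to a saturated ring would add to the release.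

Now you need a convention before any energy can be quoted: barriers are counted from the separated molecules; unless something else is named they are given in electronic energy, in the gas phase, at ωB97M-V/def2-TZVP//B3LYP-D3(BJ)/def2-SVP. For the climb to the saddle point, the calculation gives a barrier in electronic energy above the separated molecules at ωB97M-V/def2-TZVP//B3LYP-D3(BJ)/def2-SVP in the gas phase that comes to 1.4 kcal/mol. On that climb, the blind forecast of 3.5 kcal/mol for the barrier in electronic energy above the separated molecules at ωB97M-V/def2-TZVP//B3LYP-D3(BJ)/def2-SVP in the gas phase came out 2.1 kcal/mol too high. The product side comes out with a -105.5 kcal/mol reaction energy in electronic energy between the separate, relaxed molecules of the two sides at ωB97M-V/def2-TZVP//B3LYP-D3(BJ)/def2-SVP in the gas phase. The blind forecast of -88.0 kcal/mol for the reaction energy in electronic energy between the separate, relaxed molecules of the two sides at ωB97M-V/def2-TZVP//B3LYP-D3(BJ)/def2-SVP in the gas phase came out 17.5 kcal/mol too high.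

Is that one barrier the whole answer? Keep the geometries and change only the method: on the geometries optimised at B3LYP-D3(BJ)/def2-SVP, the saddle point's and those of the minima on both sides, the barrier in electronic energy above the separated molecules in the gas phase comes to -1.0 kcal/mol at B3LYP-D3(BJ)/def2-SVP, -0.5 kcal/mol at M06-2X/6-31G(d), 1.3 kcal/mol at M06-2X/def2-TZVP, 0.7 kcal/mol at ωB97X-D/def2-SVP and 1.4 kcal/mol at ωB97M-V/def2-TZVP. Take the shifts one by one against the method of the geometries. To begin, going from B3LYP-D3(BJ)/def2-SVP to M06-2X/6-31G(d)//B3LYP-D3(BJ)/def2-SVP, in electronic energy in the gas phase, moves the barrier, counted from the separated molecules, by 0.5 kcal/mol, which counts as about the same. With the same functional in another basis, going from B3LYP-D3(BJ)/def2-SVP to M06-2X/def2-TZVP//B3LYP-D3(BJ)/def2-SVP, in electronic energy in the gas phase, raises the barrier, counted from the separated molecules, by 2.3 kcal/mol. And for the remaining method, going from B3LYP-D3(BJ)/def2-SVP to ωB97X-D/def2-SVP//B3LYP-D3(BJ)/def2-SVP, in electronic energy in the gas phase, raises the barrier, counted from the separated molecules, by 1.7 kcal/mol.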